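For `N#[C:1][NH:4][C:5](N)=[O:7]>>[H]/[N:4]=[C:5](\N)[O:7][C:1]#N`, C1-O7 is the new bond that forms. N4-C1 breaks. The steps classed with this one are steps that start from one molecule, taken from two public data sets and computed anew; they share one pattern of bonds with it: a carbon-oxygen bond forms, a carbon-nitrogen bond breaks, a carbon-nitrogen single bond becomes a double bond and a carbon-oxygen double bond becomes a single bond. The sorting looks at the changing bonds and at which of them share an atom, at nothing beyond in the molecule; the members hold up to 10 non-hydrogen atoms.

The reactant is a urea with a cyano group on one of its two nitrogens. C1 is the carbon of that cyano group: it carries a triple bond to the terminal nitrogen and a single bond to N4. N4 stands between C1 and the carbonyl carbon C5 and bears one hydrogen. C5 carries the carbonyl oxygen O7 and, as its third neighbour, an amino group, whose nitrogen is no reacting atom. O7 has no neighbour besides C5. C1 and O7 lie at the two ends of the chain C1, N4, C5, O7, so the new bond joins atoms that are three bonds apart in the reactant. At the saddle point these four reacting atoms form a ring of four atoms. The product is an isourea whose oxygen bears the cyano group: O7 now links C5 to C1, N4-C5 rises to a double bond, C5-O7 drops to a single bond, and N4 is an imine nitrogen bearing C5 and its hydrogen.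

Geometries from B3LYP-D3(BJ)/def2-SVP; on them electronic energies in the gas phase, barriers from the minimum at the reactant end of the path. 58.8 kcal/mol at B3LYP-D3(BJ)/def2-SVP, 57.2 kcal/mol at ωB97M-V/def2-TZVP: this step's barrier moves by -1.6 kcal/mol between the two. Over 122 steps of the class, computed alike, that change has a median of -1.3 kcal/mol; its middle eight tenths run from -2.6 kcal/mol to +2.0 kcal/mol: this step lies inside that span. A median move of -1.3 kcal/mol is less than the scatter around it: the allowance counts for more than the median; the barrier at ωB97M-V/def2-TZVP of a next step computed alike is estimated by its barrier at B3LYP-D3(BJ)/def2-SVP with the class's median added, give or take 3.3 kcal/mol: of the steps counted, eight of ten or more bear that out. If nothing is added, this step's barrier at B3LYP-D3(BJ)/def2-SVP is 1.6 kcal/mol off the one at ωB97M-V/def2-TZVP; once the median is added the distance is 0.3 kcal/mol (the sum: 57.5 kcal/mol): within the allowance. This step is itself among the 122 steps counted.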